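Student: How close can somebody come to this transition state who has only the drawn structures to go by?

Let us begin with what the forecaster had in hand. It had the reaction as drawn, `C[C:2](C#N)=[CH2:6].C[C:5](=[O:4])[O:8][OH:1]>>C[C@@:2]1(C#N)[CH2:6][O:1]1.C[C:5]([OH:4])=[O:8]`, the list of bonds that change, and the method to be used. It had no energy, no length and no bond order from the calculation. To fix the names, partner A is `[CH2:6]=[C:2](C)C#N`, which bears C2 and C6, and partner B is `C[C:5](=[O:4])[O:8][OH:1]`, which bears O1, H1, O4, C5 and O8.

The drawn structures already say a good deal. O1 leaves the peroxide and closes a three-membered ring with the two alkene carbons. C6-O1 forms and C2-O1 forms, while O1-O8 breaks. The hydrogen changes its place as well: O1-H1 breaks and H1-O4 forms, which leaves `CC(=O)O` beside `C[C@@:2]1(C#N)[CH2:6][O:1]1`. C2 bears a methyl group and a cyano group, and C6 is a plain methylene end.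

From here on we follow the forecast. The forecaster reasoned that O1 acts as an electrophile toward the alkene. It reasoned that the cyano group draws electron density out of the double bond, and that this should slow the oxygen transfer. The methyl group was expected to make up for part of that. On the whole the forecaster expected a barrier above that of an ordinary alkyl-substituted alkene. About the hydrogen, the forecaster thought that it would trail the motion of the heavy atoms. H1 should still be attached to O1 at the saddle point, with that bond expected to be only slightly stretched. The contact from H1 to O4 was expected to have contracted to an intermediate distance. On the look of the saddle point, the forecaster argued that an alkene of this kind would need more cleavage of the oxygen-oxygen bond before the top is reached. It reasoned that the proton transfer and the carbon-oxygen bonds would still be incomplete there, and it concluded that the transition state would be central.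

Now to the calculation, starting with the hydrogen. The optimised reactant has O1-H1 measuring 0.99 Å at the reactant end of the path, and the saddle point shows O1-H1 measuring 1.02 Å at the transition state. On that bond, the forecast of 1.02 Å for O1-H1 is exactly the calculated value and counts as a hit. The other side of the hydrogen is the contact to the carbonyl oxygen, where the geometry has H1-O4 measuring 1.60 Å. The forecast of 1.55 Å for H1-O4 is 0.05 Å shorter than the calculated value and counts as a hit.

Next the heavy atoms around O1. In the computed geometry, C6-O1 at the transition state, 1.84 Å, is shorter than C2-O1, 2.27 Å. The peroxide bond starts with O1-O8 measuring 1.43 Å at the reactant end of the path and arrives at O1-O8 measuring 1.83 Å at the transition state.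

How far has each bond come at that point? A word on terms: by bond order is meant the Wiberg bond order in the IAO basis, by charge the IAO charge, at B3LYP-D3(BJ)/def2-SVP. For the bond to the methylene end, C6-O1 has made 49% of its change in bond order at the transition state, and for the peroxide bond, O1-O8 has made 47% of its change in bond order. At the substituted carbon, C2-O1 has made 24% of its change in bond order. For the two bonds of the hydrogen, H1-O4 has made 13% of its change in bond order, and O1-H1 has made 12% of its change in bond order. Over all five, the several forming and breaking bonds have made 29% of their change in bond order on average. As to where that places the saddle point, the blind forecast that the transition state would be central does not hold: the saddle point is early.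

What remains is the height. For the energies, the level is ωB97M-V/def2-TZVP//B3LYP-D3(BJ)/def2-SVP in the gas phase and the energies are given in electronic energy, unless something else is named; a barrier is counted from the separated molecules. The reaction as a whole has a reaction energy in electronic energy between the separate, relaxed molecules of the two sides at ωB97M-V/def2-TZVP//B3LYP-D3(BJ)/def2-SVP in the gas phase that comes to -46.2 kcal/mol. At the level of the geometry, the cost can be split between the two molecules: the 3.1 kcal/mol of electronic energy to distort partner A, the 25.7 kcal/mol of electronic energy to distort partner B and the electronic interaction energy of -12.8 kcal/mol between them add up to the barrier of 16.0 kcal/mol in electronic energy above the separated molecules at B3LYP-D3(BJ)/def2-SVP in the gas phase. The better energy on that same geometry yields a barrier in electronic energy above the separated molecules at ωB97M-V/def2-TZVP//B3LYP-D3(BJ)/def2-SVP in the gas phase that comes to 29.6 kcal/mol. Set against this number, the blind forecast of 19.0 kcal/mol for the barrier in electronic energy above the separated molecules at ωB97M-V/def2-TZVP//B3LYP-D3(BJ)/def2-SVP in the gas phase lies 10.6 kcal/mol under the calculated value.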